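How far, and which way, is the barrier of the following step corrected, and what margin belongs on a further step of its class? In `C[N:2]=[C:9]=O.N=[C:8]=[CH2:5]>>[H]/N=[C:8]1\[N:2](C)[C:9](=O)[CH2:5]1`, N2 of methyl isocyanate bears the methyl group and is doubly bonded to C9, which also carries a doubly bonded oxygen; in ketenimine, C5 is a methylene end doubly bonded to C8, and C8 also bears an imine nitrogen with one hydrogen. The steps classed with this one are steps that start from two molecules, taken from a public data set and computed anew; they share one pattern of bonds with it: a carbon-carbon bond forms, a carbon-nitrogen bond forms, a carbon-carbon double bond becomes a single bond and a carbon-nitrogen double bond becomes a single bond. The class takes in which changing bonds share an atom and leaves out all else in a structure; in size the members go up to 10 non-hydrogen atoms. N2 of the isocyanate pairs with the central carbon C8 of ketenimine, and the central carbon C9 of the isocyanate pairs with the methylene end C5. C9-C5 forms, a new bond between two carbons that share no bond in the reactants. N2-C8 forms as the new bond between the two molecules at their other ends. C5-C8 drops to a single bond. N2-C9 drops to a single bond. At the saddle point N2, C9, C5 and C8 form a ring of four atoms. The product, `[H]/N=[C:8]1/[CH2:5][C:9](=O)[N:2]1C`, holds a ring of four atoms as drawn, made by the two new bonds. In it, N2 has three single bonds, C9 is a ring carbonyl carbon, C5 is a ring methylene carbon, and C8 carries its imine nitrogen outside the ring. Both barriers count from the separated molecules, at B3LYP-D3(BJ)/def2-SVP, with geometries and harmonic frequencies of that level, as ideal gases at 298.15 K and 1 atm each; in this class two molecules meet at the saddle point. A Gibbs free energy of activation adds to the electronic barrier the changes in zero-point energy, thermal enthalpy and, times minus the temperature, entropy. This step's barrier goes from 24.1 kcal/mol in electronic energy to 36.3 kcal/mol in free energy: by +12.2 kcal/mol. The entropy term alone comes to +12.2 kcal/mol: at the saddle point two molecules move as one unit, and free motion has turned into vibration. Among 82 steps of this class the correction runs from +12.1 kcal/mol to +14.4 kcal/mol in four cases of five, with +13.4 kcal/mol as its median; the step told here lies inside that range. To estimate a further step of this class, add 13.4 kcal/mol to its electronic barrier and expect to be within 1.3 kcal/mol, as for at least four in five counted steps. For this step the sum is 37.5 kcal/mol, the computed barrier 36.3 kcal/mol: a gap of 1.2 kcal/mol, inside the margin.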